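In `CC(=O)OC[S@@:9](=O)[O:4][CH2:7][CH:6]=[CH2:5]>>CC(=O)OC[S@:9](=O)([CH2:5][CH:6]=[CH2:7])=[O:4]`, one bond has to be made, C5-S9, and one has to be broken, C7-O4. The labels tell where each atom starts. In the reactant, S9 carries a terminal oxygen, a methylene group that leads to the ester group, and O4, which links the sulfur to the methylene end C7 of a three-carbon chain. C5 stands at the opposite end of that chain, as the terminal carbon of its double bond, with C6 in the middle. In the product, S9 is bound to C5, and O4 remains on the sulfur as a terminal oxygen. The chain is thus attached through its other end. C5-C6 drops to a single bond, C6-C7 rises to a double bond, and O4-S9 rises to a double bond. The step drawn here, read from left to right, is a [2,3] rearrangement of an allyl sulfinate to an allyl sulfone.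

At the saddle point, the reacting atoms C5, C6, C7, O4 and S9 form a ring of five atoms. This saddle point and the minima on both sides were optimised at B3LYP-D3(BJ)/def2-SVP in the gas phase, and every other level in this discussion is a single point on those geometries. What barrier does each level give for this saddle point? What reaction energy does each give? And how far does each barrier lie from the value at the level of the optimisation?

Here the level is B3LYP-D3(BJ)/def2-SVP in the gas phase, energies are told in electronic energy and a barrier is measured from the reactant at its lowest located minimum, save where something else is named. The calculation at that level places the saddle point at a 34.1 kcal/mol barrier at B3LYP-D3(BJ)/def2-SVP in the gas phase, in electronic energy, above the reactant at its lowest located minimum. With the basis set changed, the same geometries give a 27.0 kcal/mol barrier at B3LYP-D3(BJ)/def2-TZVP//B3LYP-D3(BJ)/def2-SVP in the gas phase, in electronic energy, above the reactant at its lowest located minimum. A different functional with a different basis set delivers a 39.9 kcal/mol barrier at M06-2X/6-311+G(d,p)//B3LYP-D3(BJ)/def2-SVP in the gas phase, in electronic energy, above the reactant at its lowest located minimum. A third functional, used with the basis set of the optimisation, yields a 40.5 kcal/mol barrier at ωB97X-D/def2-SVP//B3LYP-D3(BJ)/def2-SVP in the gas phase, in electronic energy, above the reactant at its lowest located minimum.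

Now the reaction energies, in the same order of levels. The level of the optimisation has a 1.4 kcal/mol reaction energy at B3LYP-D3(BJ)/def2-SVP in the gas phase, in electronic energy, between the reactant and the product, each at its lowest located minimum. With the changed basis set, those geometries give a -12.9 kcal/mol reaction energy at B3LYP-D3(BJ)/def2-TZVP//B3LYP-D3(BJ)/def2-SVP in the gas phase, in electronic energy, between the reactant and the product, each at its lowest located minimum. The second functional delivers a -0.5 kcal/mol reaction energy at M06-2X/6-311+G(d,p)//B3LYP-D3(BJ)/def2-SVP in the gas phase, in electronic energy, between the reactant and the product, each at its lowest located minimum. The third functional yields a -1.0 kcal/mol reaction energy at ωB97X-D/def2-SVP//B3LYP-D3(BJ)/def2-SVP in the gas phase, in electronic energy, between the reactant and the product, each at its lowest located minimum.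

That leaves the distance of each barrier from the value at the level of the optimisation, for this saddle point alone. In electronic energy in the gas phase, the change from B3LYP-D3(BJ)/def2-SVP to B3LYP-D3(BJ)/def2-TZVP//B3LYP-D3(BJ)/def2-SVP lowers the barrier, counted from the reactant at its lowest located minimum, by 7.1 kcal/mol. For the second functional, in electronic energy in the gas phase, the change from B3LYP-D3(BJ)/def2-SVP to M06-2X/6-311+G(d,p)//B3LYP-D3(BJ)/def2-SVP raises the barrier, counted from the reactant at its lowest located minimum, by 5.8 kcal/mol. For the third, in electronic energy in the gas phase, the change from B3LYP-D3(BJ)/def2-SVP to ωB97X-D/def2-SVP//B3LYP-D3(BJ)/def2-SVP raises the barrier, counted from the reactant at its lowest located minimum, by 6.4 kcal/mol. Outside that comparison, ωB97M-V/def2-TZVP, which benchmarks usually find more accurate, gives this step a barrier of 34.5 kcal/mol and a reaction energy of -13.0 kcal/mol on the same geometries.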